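`C1CO[B:8]([CH2:9][C:5](C2CC2)=[O:3])OC1`

We begin with the left-hand structure. It has a six-membered ring holding two oxygens and a boron. That boron, B8, also carries a methylene carbon, C9. C9 is bonded to the carbonyl carbon C5, and C5 bears the oxygen O3 and a cyclopropyl ring.

Here is the reaction as drawn: `C1CO[B:8]([CH2:9][C:5](C2CC2)=[O:3])OC1>>C1CO[B:8]([O:3][C:5](C2CC2)=[CH2:9])OC1`.

As drawn, from left to right, this step is a 1,3-shift of boron from carbon to oxygen in an alpha-boryl ketone.

Reading across the arrow, B8-O3 forms and B8-C9 breaks. C9-C5 rises to a double bond, and C5-O3 drops to a single bond. The cyclopropyl ring stays on C5, and the six-membered ring stays on boron.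

The saddle point and the minima on both sides were optimised at B3LYP-D3(BJ)/def2-SVP, and every other level we discuss here is a single point on those geometries. That leaves us with three open questions. How high is the saddle point above the reactant? How far does that number differ from level to level? And what separates the two ends of the step?

Unless something else is named, barriers are counted from the reactant at its lowest located minimum and given in electronic energy, in the gas phase, at B3LYP-D3(BJ)/def2-SVP.

We go along the board one functional after another, keeping an eye on the basis set. From B3LYP-D3(BJ)/def2-SVP to M06-2X/6-311+G(d,p)//B3LYP-D3(BJ)/def2-SVP the barrier, counted from the reactant at its lowest located minimum, moves by 0.6 kcal/mol: the two values count as about the same; both barriers are in electronic energy in the gas phase. With the same functional on the other basis set, from B3LYP-D3(BJ)/def2-SVP to M06-2X/def2-TZVP//B3LYP-D3(BJ)/def2-SVP the barrier, counted from the reactant at its lowest located minimum, falls by 2.6 kcal/mol; both barriers are in electronic energy in the gas phase. For a third functional on that same basis set, from B3LYP-D3(BJ)/def2-SVP to PBE0-D3(BJ)/def2-TZVP//B3LYP-D3(BJ)/def2-SVP the barrier, counted from the reactant at its lowest located minimum, falls by 1.9 kcal/mol; both barriers are in electronic energy in the gas phase. On the basis set of the geometry itself, with a fourth functional, from B3LYP-D3(BJ)/def2-SVP to ωB97X-D/def2-SVP//B3LYP-D3(BJ)/def2-SVP the barrier, counted from the reactant at its lowest located minimum, moves by 0.5 kcal/mol: the two values count as about the same; both barriers are in electronic energy in the gas phase.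

Now we write up the barriers themselves, in the same order of levels, with the geometry's own level and one further basis set at the head of the list. On the geometries optimised at B3LYP-D3(BJ)/def2-SVP, the saddle point's and those of the minima on both sides, the barrier in electronic energy above the reactant at its lowest located minimum in the gas phase comes to 29.0 kcal/mol at B3LYP-D3(BJ)/def2-SVP, 30.1 kcal/mol at B3LYP-D3(BJ)/6-31G(d), 28.4 kcal/mol at M06-2X/6-311+G(d,p), 26.4 kcal/mol at M06-2X/def2-TZVP, 27.1 kcal/mol at PBE0-D3(BJ)/def2-TZVP and 28.5 kcal/mol at ωB97X-D/def2-SVP.

That leaves the two ends of the step, taken level by level in that same order. The first two levels give a reaction energy of -8.7 kcal/mol in electronic energy between the reactant and the product, each at its lowest located minimum at B3LYP-D3(BJ)/def2-SVP in the gas phase and a reaction energy of -7.2 kcal/mol in electronic energy between the reactant and the product, each at its lowest located minimum at B3LYP-D3(BJ)/6-31G(d)//B3LYP-D3(BJ)/def2-SVP in the gas phase. Next on the board we have a reaction energy of -8.7 kcal/mol in electronic energy between the reactant and the product, each at its lowest located minimum at M06-2X/6-311+G(d,p)//B3LYP-D3(BJ)/def2-SVP in the gas phase and a reaction energy of -11.2 kcal/mol in electronic energy between the reactant and the product, each at its lowest located minimum at M06-2X/def2-TZVP//B3LYP-D3(BJ)/def2-SVP in the gas phase. The final two levels give a reaction energy of -6.3 kcal/mol in electronic energy between the reactant and the product, each at its lowest located minimum at PBE0-D3(BJ)/def2-TZVP//B3LYP-D3(BJ)/def2-SVP in the gas phase and a reaction energy of -6.6 kcal/mol in electronic energy between the reactant and the product, each at its lowest located minimum at ωB97X-D/def2-SVP//B3LYP-D3(BJ)/def2-SVP in the gas phase.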